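Here is the step, as a picture to read: `[Pd+:6](<-[OH:4][B-:5](O)([c:2]1sccc1)O)(<-[P:1](c1ccccc1)(c1ccccc1)c1ccccc1)[c:3]1ccsc1[C@H]1C/C(c2c(C1)nccc2C)=N\N=C(N)N>>[Pd:6]([c:2]1cccs1)(<-[P:1](c1ccccc1)(c1ccccc1)c1ccccc1)(<-[OH:4][B:5](O)O)[c:3]1ccsc1[C@@H]1Cc2nccc(C)c2/C(=N/N=C(N)N)C1`. The source of energies and geometries is the neural network potential OrbMol v2. Start at the far end of the ligand: a carbon with two amino groups, tied through a nitrogen-nitrogen link to a ring carbon. That carbon belongs to a six-membered carbon ring fused to a pyridine ring, and the pyridine ring carries a methyl group. A stereocentre on the carbon ring holds a thiophene, and the neighbouring thiophene carbon, C3, is bonded to Pd6. Pd6 carries triphenylphosphine through P1. The last arm on the metal is O4, a hydroxy oxygen that gives both electrons to Pd6 and sits on B5. Besides O4, B5 holds two hydroxy groups and the thienyl carbon C2. The step is the transmetalation of an aryl boronate to palladium. C2 leaves B5 for Pd6.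

Does C2 wait on boron until the very end, or is the metal already within reach? C2 already touches Pd6 at the start, though the drawing shows no bond between the two. Pd6-C2 is 2.37 Å in the first minimum, 2.12 Å at the saddle point and 2.04 Å in the second minimum. C2-B5 is 1.66 Å in the first minimum and 2.02 Å in the transition structure. What stands across from what on the metal at the top of the path? At the saddle point C2 stands opposite P1, and O4 opposite C3. The angle C3-Pd6-O4 reads 168° in the transition state, against 175° in the first minimum and 174° in the second minimum. Pd6-O4 is 2.13 Å in the first minimum and 2.16 Å at the saddle. Pd6-P1 moves from 2.25 Å in the first minimum to 2.30 Å at the saddle point and to 2.35 Å in the second minimum. The potential was fitted to ωB97M-V in def2-TZVPD. What shape does boron take as it lets go of C2? The sum of the three oxygen-boron-oxygen angles at B5 goes from 330° in the first minimum to 345° at the transition state and to 360° in the second minimum.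

How much energy does all this take? The zero is the first minimum, in gas-phase electronic energy. The step needs a climb of 6.0 kcal/mol to the saddle point. The path was traced from one initial conformer. The second minimum sits 13.1 kcal/mol below the first, and that leaves 19.1 kcal/mol for the reverse step. This is a single step of the cycle, from a complex treated as already formed.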